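What barrier does the step `[H]/N=[C-:1]/[N+:5](=[N:6]/C)/[CH:2]=N/[H]>>[H]/N=[C:1](/[CH:2]=N/[H])\[N:5]=[N:6]\C` have to pass, and how far does that barrier depend on the kind of calculation? C1-C2 has to be made and C2-N5 has to be broken. In this step a carbon-carbon bond forms and a carbon-nitrogen bond breaks; the steps of its class, steps that start from one molecule, taken from a public data set and computed anew, all share this pattern of bonds between the same elements. The class takes in which changing bonds share an atom and leaves out all else in a structure; in size the members go up to 10 non-hydrogen atoms. The reactant is an open chain of seven non-hydrogen atoms, and N5 is its branching point. N5 carries a formal positive charge and has three neighbours: C1 and C2 by single bonds and N6 by a double bond. C1 carries the formal negative charge and has two neighbours, N5 and an imine nitrogen to which it is double-bonded; that nitrogen bears a hydrogen. C2 bears one hydrogen and is double-bonded to a second imine nitrogen, which also bears a hydrogen. N6 bears a methyl group. C1 and C2 are both attached to N5, so the two carbons that must join stand one atom apart, with N5 between them. C2 is the atom shared by C1-C2 and C2-N5, and it carries its imine unit with it from N5 to C1. The product is neutral: the new C1-C2 bond leaves C1 bearing its imine nitrogen, C2 and N5, and N5 bears C1 and N6, both atoms now free of formal charge. Both barriers are electronic energies in the gas phase, counted from the minimum at the reactant end of the path, on geometries from B3LYP-D3(BJ)/def2-SVP. -1.3 kcal/mol: by so much this step's barrier moves from B3LYP-D3(BJ)/def2-SVP, 26.1 kcal/mol, to ωB97M-V/def2-TZVP, 24.8 kcal/mol. For that change the class's median is +0.3 kcal/mol over 155 steps computed alike; eight of ten lie between -5.1 kcal/mol and +6.3 kcal/mol; this step lies inside that span. The class's median move is small, +0.3 kcal/mol, so it is the allowance that counts; for a next step of this class computed alike, add the class's median to its barrier at B3LYP-D3(BJ)/def2-SVP and allow 6.0 kcal/mol either way for the barrier at ωB97M-V/def2-TZVP: of the steps counted, eight of ten or more bear that out. This step's own two misses: 1.3 kcal/mol with nothing added, 1.6 kcal/mol with the median added (26.4 kcal/mol against 24.8 kcal/mol); the second is within the allowance; for this one step adding the median widens the miss. This step is one of the 155 steps counted.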